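`O=[C:1]1[CH2:9]/[C:3](=C/c2ccncc2)[O:7]1`

What is drawn, before anything is assumed? The reactant has a four-membered ring. C1 carries the carbonyl oxygen and is bonded to O7. C9 is a methylene between C1 and C3. C3 bears O7 and a double bond to a carbon outside the ring, and that outer carbon holds the pyridine ring. The step as drawn is `O=[C:1]1[CH2:9]/[C:3](=C/c2ccncc2)[O:7]1>>O=[C:1]=[CH2:9].C(c1ccncc1)=[C:3]=[O:7]`. The step drawn here, read from left to right, is a [2+2] cycloreversion of a 4-alkylidene beta-lactone to two ketenes. Two bonds break, C1-O7 and C9-C3. C9-C1 rises to a double bond and O7-C3 rises to a double bond.

From the structures alone one would expect C1-O7 to stretch first, with C9-C3 responding afterwards. The forecaster reasoned that electron density on O7 would spread into the exocyclic double bond and on into the pyridine ring. The forecaster thought that C1 could bear partial acylium character shared with C9. C9-C3 should then cleave within the same transition region. The forecaster concluded that a discrete intermediate would be absent, since a zwitterion with an acylium end would be no minimum. The transition state should sit near the midpoint, with both bonds substantially stretched. The forecaster inferred the height of the barrier from two sigma bonds breaking and from the relatively unstable ketenes.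

Now for the path, taken bond by bond. Unless something else is named, an energy here is an electronic energy at B3LYP-D3(BJ)/def2-SVP in the gas phase, and a barrier is counted from the minimum at the reactant end of the path. The charges are IAO charges and the bond orders are of Wiberg's kind, in the IAO basis. How long are C9-C3 and C1-O7 at the opening point of the stretch? 1% into the stretch of the path in which the bonds change, the electronic energy at B3LYP-D3(BJ)/def2-SVP in the gas phase stands at 16.1 kcal/mol above the minimum at the reactant end of the path; C9-C3 is 1.51 Å long (bond order 0.99), C1-O7 is 1.46 Å long (0.89).

Do C1-O7 and C9-C3 change together or one after the other? The blind forecast that C1-O7 would change before C9-C3 along the path holds: along the path C1-O7 changes before C9-C3. At what point is each of the two half changed? C1-O7 is half changed at 26% of the stretch of the path in which the bonds change, and C9-C3 is half changed at 67% of that stretch. Is there any stop on the way from the C1-O7 change to the C9-C3 change? The blind forecast that the path would run in one stage holds: along the path the bonds change in one stage.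

Where does the transition state lie? The transition state lies at 49% of the stretch of the path in which the bonds change. Which of the two bonds has come further by then? At the transition state, C1-O7 is further along than C9-C3. What do C9-C3 and C1-O7 measure around there? 50% into the stretch of the path in which the bonds change, the electronic energy at B3LYP-D3(BJ)/def2-SVP in the gas phase stands at 43.5 kcal/mol above the minimum at the reactant end of the path; C9-C3 is 1.62 Å long (bond order 0.76), C1-O7 is 2.40 Å long (0.14). The blind forecast that the transition state would be central holds: judged by how far the bond changes have come at the transition state, 54% on average (under 40% early, over 60% late), the transition state is central; the per cent of the stretch says where it lies on the way, which is another measure.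

How high is the climb? The calculation puts it at a barrier of 44.9 kcal/mol in electronic energy above the minimum at the reactant end of the path at ωB97M-V/def2-TZVP//B3LYP-D3(BJ)/def2-SVP in the gas phase. Beside it stands the path's own figure, a barrier of 43.5 kcal/mol in electronic energy above the minimum at the reactant end of the path at B3LYP-D3(BJ)/def2-SVP in the gas phase. The blind forecast of 45.0 kcal/mol for the barrier in electronic energy above the minimum at the reactant end of the path at B3LYP-D3(BJ)/def2-SVP in the gas phase was 1.5 kcal/mol too high, which counts as a hit.

How much of C9-C3 and C1-O7 is left at the last point taken here? 98% into the stretch of the path in which the bonds change, the electronic energy at B3LYP-D3(BJ)/def2-SVP in the gas phase stands at 32.7 kcal/mol above the minimum at the reactant end of the path; C9-C3 is 2.46 Å long (bond order 0.10), C1-O7 is 2.90 Å long (0.02). At 98% of that stretch the path is not yet at its end: the energy there lies 7.4 kcal/mol above the minimum at the product end of the path. The step carries a 25.3 kcal/mol reaction energy in electronic energy between the minima at the two ends of the path at B3LYP-D3(BJ)/def2-SVP in the gas phase.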